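How do I follow this step from the two partners to the ring, atom by atom?

Good question, and we can take it slowly. Start at the reactant end of the path, where every bond is still as drawn on the left of this scheme: `[CH2:4]=[NH+:2][CH2-:8].c1cc([C:1]#[CH:7])co1>>c1cc([C:1]2=[CH:7][CH2:4][NH:2][CH2:8]2)co1`. The step drawn here, read from left to right, is a 1,3-dipolar cycloaddition of an azomethine ylide to an alkyne.

Read the left side one molecule at a time. In `[CH2:4]=[NH+:2][CH2-:8]` three atoms stand in a chain: C4, N2 and C8. C4 is joined to N2 by a double bond and N2 to C8 by a single bond, and the formal charges are plus on N2 and minus on C8. In `c1cc([C:1]#[CH:7])co1` the reacting part is the triple bond C7-C1. C7 carries a hydrogen, and C1 carries the ring with the oxygen atom.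

Now hold that against the right side, `[CH:7]1=[C:1](c2ccoc2)[CH2:8][NH:2][CH2:4]1`. Two bonds form: C4-C7 and C8-C1. The chain and the triple bond have closed into a new ring, and that ring has five atoms. C4-N2 drops to a single bond. C7-C1 is drawn as a double bond on the right, with C7 still carrying its hydrogen. On the right N2 and C8 are neutral.

The drawing leaves some things open, and for those we turn to the calculation. Two conventions come with its numbers. The setting, unless another is named: electronic energy, B3LYP-D3(BJ)/def2-SVP, the gas phase, with a barrier measured from the complex of the two partners. The bond orders are of Wiberg's kind, in the IAO basis.

Now for the path itself. Where does the transition state lie? 26% of the stretch of the path in which the bonds change lies before the transition state. How far have the two forming bonds come at that saddle point? Early or late is judged here by the bond orders: on average the two forming bonds have come 19% of their way at the transition state (early under 40%, late over 60%), which makes it early; the place on the way, in per cent of the stretch, is a second measure.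

To see the atoms, look at the pairs C4 with C7 and C8 with C1. 26% of the way along the stretch of the path in which the bonds change, the electronic energy at B3LYP-D3(BJ)/def2-SVP in the gas phase lies 3.6 kcal/mol above the complex of the two partners; C4-C7 measures 2.44 Å (bond order 0.23), C8-C1 measures 2.59 Å (0.17). How high is the barrier of the step? In the calculation the step has a barrier of 3.6 kcal/mol at B3LYP-D3(BJ)/def2-SVP in the gas phase, in electronic energy, above the complex of the two partners, beside a barrier of 4.6 kcal/mol at ωB97M-V/def2-TZVP//B3LYP-D3(BJ)/def2-SVP in the gas phase, in electronic energy, above the complex of the two partners. The path runs in one stage.

Now go on along the stretch and return to the same pairs, C4 with C7 and C8 with C1. 97% of the way along the stretch of the path in which the bonds change, the electronic energy at B3LYP-D3(BJ)/def2-SVP in the gas phase lies 62.7 kcal/mol below the complex of the two partners; C4-C7 measures 1.59 Å (bond order 0.98), C8-C1 measures 1.67 Å (0.91). The path goes on beyond the point at 97% of that stretch: the energy there is still 16.0 kcal/mol above the minimum at the product end of the path. The step as drawn has a reaction energy of -78.7 kcal/mol at B3LYP-D3(BJ)/def2-SVP in the gas phase, in electronic energy, between the minima at the two ends of the path.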